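The forecaster could see the two drawn reactants, the two drawn products and the list of bonds that change; it could see no length, no bond order and no energy of the calculation. The reactants are `O[CH:4]=[CH2:3]` and `C[NH:6][CH3:8]`, and the products are `O[CH2:4][CH3:3]` and `C[N:6]=[CH2:8]`. In the reactant that holds the hydroxyl group, C4 bears that group and is drawn with a double bond to C3. In the amine, N6 carries H6 and a methyl group, and C8 carries H8. Set beside the products, the drawn structures show four bonds to hydrogen that change. C8-H8 breaks and N6-H6 breaks in the amine. C4-H8 forms and C3-H6 forms on the two carbon atoms of the other reactant. C4-C3 drops to a single bond, and C8-N6 rises to a double bond. The six reacting atoms, N6, H6, C3, C4, H8 and C8, close a ring of six at the transition state.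

From these structures the forecaster reasoned that both hydrogen atoms would change hands within this one ring and that no ions or radicals would be needed. It reasoned that the lone pair on nitrogen could feed the growing double bond to C8 as H8 leaves. It thought that the hydroxyl group should make C3 the natural receiver of the protic H6 and that C4 should take the hydridic H8. The polarities of the two transfers were thought to be matched. The forecaster held that the barrier should nevertheless be costly, since two strong single bonds would have to break while the double bond between the carbon atoms is given up. It expected only limited help from the nitrogen atom. The forecaster assumed a moderately exothermic reaction with both hydrogen atoms moving jointly, so it expected a transition state of central position. It pictured H6 as still closer to nitrogen than to carbon, which should leave the breaking bond to nitrogen only stretched and the new bond to C3 still long.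

The geometry comes next. At the saddle point the calculation gives 1.46 Å for C4-H8 and 1.31 Å for C3-H6 and 1.29 Å for C8-H8 and 1.37 Å for N6-H6 at the transition state. For the hydrogen atom between nitrogen and carbon, the two relevant distances are those of N6-H6 and C3-H6. They put H6 slightly closer to carbon, so the guess that it would still be closer to nitrogen does not hold. For the bond orders a convention is needed: the charges are IAO charges and the bond orders are of Wiberg's kind, in the IAO basis, at B3LYP-D3(BJ)/def2-SVP on the data set's geometries. On how far the two bonds to H6 have come: N6-H6 has made 57% of its change in bond order at the transition state, and C3-H6 has made 55% of its change in bond order. For the two bonds to H8 the calculation gives these shares: C8-H8 has made 41% of its change in bond order, and C4-H8 has made 40% of its change in bond order. The overall position of the saddle point is described by one figure: on average the four forming and breaking bonds stand at 48% of their change in bond order. The calculation also gives a synchronicity of 0.90 at the transition state. The two remaining bonds of the ring, those between heavy atoms, appear as C8-N6 with a bond order of 1.33 at the transition state and C4-C3 with a bond order of 1.28.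

The question of height remains, and it needs a convention of its own: barriers are counted from the separate reactants, each as the data set optimised it on its own; unless something else is named they are given in electronic energy, in the gas phase, at B3LYP-D3/TZVP. The energies are the RGD1 data set's own, at B3LYP-D3/TZVP; the set assigned the saddle point to this reaction with a trained classifier and reports no path followed from it at a DFT level; bond orders and charges are ours, at B3LYP-D3(BJ)/def2-SVP on the data set's geometries. For the forward direction the calculation gives a barrier of 42.7 kcal/mol in electronic energy at B3LYP-D3/TZVP in the gas phase (above the separate reactants, each as the data set optimised it on its own). Between the two sides it gives a reaction energy of -4.0 kcal/mol in electronic energy at B3LYP-D3/TZVP in the gas phase (between the molecules of the two sides, each as the data set optimised it on its own). For the back reaction the calculation gives a 46.7 kcal/mol reverse barrier in electronic energy at B3LYP-D3/TZVP in the gas phase (above the separate products, each as the data set optimised it on its own).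

The verdicts can now be taken item by item. On the height: the blind forecast of 36.0 kcal/mol for the barrier in electronic energy at B3LYP-D3/TZVP in the gas phase (above the separate reactants, each as the data set optimised it on its own) came out 6.7 kcal/mol too low. On the place of the saddle point between the two sides: the blind forecast that the transition state would be central holds: the transition state is central. On the new bond to carbon: the blind forecast of 1.45 Å for C3-H6 at the transition state came out 0.14 Å too long, which counts as a hit. On the bond to nitrogen: the forecast of 1.25 Å for N6-H6 came out 0.12 Å too short, which counts as a hit.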